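Student: In `C[CH:6](N)[C:3](=O)/[CH:5]=[CH:2]/N` going to `C[CH:6](N)[CH:2](N)[CH:5]=[C:3]=O`, which bonds actually change, and how does the carbon C6 get from one place to the other?

Tutor: Let us begin with what the drawn structures tell us. With labels, the reaction is `C[CH:6](N)[C:3](=O)/[CH:5]=[CH:2]/N>>C[CH:6](N)[CH:2](N)[CH:5]=[C:3]=O`. C6 is a carbon that carries a methyl group, an amino group and one hydrogen. In the reactant it is bonded to C3, the carbonyl carbon. C3 is in turn bonded to C5, and C5 is joined by a double bond to C2, which bears the second amino group. That gives a chain running C6, C3, C5, C2.

Now look at the product. There C6 is attached to C2, and C3 has no bond to C6 any more. C3 keeps its oxygen and is drawn with a double bond to C5, giving a ketene end. C6-C2 forms. C6-C3 breaks. C3-C5 rises to a double bond, and C5-C2 drops to a single bond. The whole group on C6 migrates along the chain, and the reacting atoms C6, C3, C5 and C2 make up a ring of four atoms at the transition state.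

That leaves several things open. Where do the atoms stand at the start of the stretch in which the bonds change, and at its end? Where along that stretch does the transition state lie? Which of C6-C2 and C6-C3 has come further there? How high is the barrier?

Two conventions are needed for what comes next. For the energies, energies are given in electronic energy at B3LYP-D3(BJ)/def2-SVP in the gas phase, unless something else is named, and a barrier is counted from the minimum at the reactant end of the path. For the bonds, by bond order is meant the Wiberg bond order in the IAO basis, by charge the IAO charge.

We start at the reactant end and look at the two distances from C6, one to its old partner C3 and one to its new partner C2. According to the calculation, 3% into the stretch of the path in which the bonds change, the electronic energy at B3LYP-D3(BJ)/def2-SVP in the gas phase stands at 45.5 kcal/mol above the minimum at the reactant end of the path; C6-C2 is 2.52 Å long (bond order 0.01), C6-C3 is 1.76 Å long (0.83).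

Next comes the question of how the path is built. As computed, the path runs in one stage. As for the top of it, the transition state comes at 37% of the stretch of the path in which the bonds change. The same question can be put in terms of the bonds, and there judged by how far the bond changes have come, the transition state is central.

Then there is the matter of the two bonds to C6 at that top. The computed bond orders say that at the transition state, C6-C2 is less advanced than C6-C3. Each bond also has its own mark along the stretch: C6-C3 is half changed at 30% of the stretch of the path in which the bonds change, and C6-C2 is half changed at 53% of that stretch.

Now the height. The path's own top corresponds to a barrier of 69.5 kcal/mol in electronic energy above the minimum at the reactant end of the path at B3LYP-D3(BJ)/def2-SVP in the gas phase. A single-point energy on the same geometries yields a barrier of 75.2 kcal/mol in electronic energy above the minimum at the reactant end of the path at ωB97M-V/def2-TZVP//B3LYP-D3(BJ)/def2-SVP in the gas phase.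

Finally we go to the product end and look again at the same two distances from C6, and at the energy that remains there. In the calculation, 99% into the stretch of the path in which the bonds change, the electronic energy at B3LYP-D3(BJ)/def2-SVP in the gas phase stands at 35.9 kcal/mol above the minimum at the reactant end of the path; C6-C2 is 1.77 Å long (bond order 0.85), C6-C3 is 2.72 Å long (0.01).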